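`CCOC(=O)/[CH:1]=[CH:2]/[O:6][CH2:3][C:9]#[CH:5]>>CCOC(=O)[C@H:1]([CH:5]=[C:9]=[CH2:3])[CH:2]=[O:6]`

`Cl/[CH:1]=[CH:2]/[O:6][CH2:3][C:9]#[CH:5]>>Cl[C@H:1]([CH:5]=[C:9]=[CH2:3])[CH:2]=[O:6]`

Each of the two reactions drawn here, read from left to right, is a propargyl Claisen-type [3,3]-sigmatropic rearrangement to an allene.

What stays the same in both reactions is the reacting chain. C1 and C2 are joined by a double bond, C2 carries O6, O6 is bonded to the methylene carbon C3, and C3 is bonded to C9, which is triple-bonded to the terminal carbon C5. Each starting material is therefore a vinyl propargyl ether. The new bond C1-C5 forms between the alkene end and the alkyne end, and O6-C3 breaks. At the transition state the reacting atoms form a ring of six atoms. In the same step C2-O6 rises to a double bond, C1-C2 drops to a single bond, C3-C9 rises to a double bond and C9-C5 goes from triple to double. The one group that is changed sits on C1, an atom that gains a bond: the ethoxycarbonyl member carries an ethyl ester there, joined through its carbonyl carbon, and the chloro member carries a chlorine atom. In each product C1 holds one hydrogen and is bonded to the aldehyde carbon C2, to the allene end C5 and to the changed group: an ester aldehyde for the ethoxycarbonyl member, an alpha-chloro aldehyde for the chloro member.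

All barriers here are electronic energies in the gas phase; the energies at both levels rest on the geometries optimised at B3LYP-D3(BJ)/def2-SVP; no lower barrier is named where the two lie within 1.0 kcal/mol; a barrier means, for both members, the height above the reactant at its lowest located minimum.

The barriers at B3LYP/def2-SVP are 32.6 kcal/mol for the ethoxycarbonyl member and 28.2 kcal/mol for the chloro member; the chloro member's is the lower by 4.4 kcal/mol.

At B3LYP-D3(BJ)/def2-SVP, the ethoxycarbonyl member has a barrier of 30.2 kcal/mol and the chloro member one of 25.6 kcal/mol: the two lie 4.6 kcal/mol apart, and the chloro member has the lower barrier.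

The barriers move by -2.4 kcal/mol for the ethoxycarbonyl member and by -2.6 kcal/mol for the chloro member between B3LYP/def2-SVP and B3LYP-D3(BJ)/def2-SVP; with its sign, as the chloro member's barrier less the ethoxycarbonyl member's, the gap reads -4.4 kcal/mol and then -4.6 kcal/mol: a move of 0.2 kcal/mol.

Among 79 counted pairs that 54 reactions of the class form, 2.8 kcal/mol is the median size of a barrier's move and 0.6 kcal/mol that of a gap's; eight of ten gaps move by 0.9 kcal/mol or less; the order that is called at B3LYP/def2-SVP, in 65 pairs, stands at B3LYP-D3(BJ)/def2-SVP in 59, is turned round in none and is too close to call in 6; this pair is one of those counted.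

With a further pair of the class in view, what the gap is at B3LYP/def2-SVP serves as the estimate at B3LYP-D3(BJ)/def2-SVP, and eight of ten stay within 0.9 kcal/mol of that; the barriers themselves move at least twice as far: 2.8 kcal/mol in the median against 0.6 kcal/mol; the 0.9 kcal/mol comes from the spread of the gaps' moves and says nothing of the error of either level.

This pair's own move of the gap, 0.2 kcal/mol, lies within the 0.9 kcal/mol that covers eight cases of ten; the pair's order holds: the chloro member has the lower barrier at B3LYP/def2-SVP and at B3LYP-D3(BJ)/def2-SVP.

How often such an estimate holds was counted on some computed cases of the class; for further cases it may hold less often.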